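`COC(=O)[C:6](S(C)(=O)=O)=[N+:4]=[N-:7].FC(F)[C:3]#[CH:8]>>COC(=O)[C@@:6]1(S(C)(=O)=O)[N:4]=[N:7][CH:8]=[C:3]1C(F)F`

`CC[C:6](C(=O)OC)=[N+:4]=[N-:7].FC(F)[C:3]#[CH:8]>>CC[C@@:6]1(C(=O)OC)[N:4]=[N:7][CH:8]=[C:3]1C(F)F`

The pair shown is made of two reactions of a single class: each time, from left to right as drawn, a 1,3-dipolar cycloaddition of a diazo compound to an alkyne.

In both reactions the left-hand side holds the same alkyne and a diazo compound with a methyl ester group on C6. In the alkyne, C3 is triply bonded to C8, C3 carries a difluoromethyl group and C8 carries a hydrogen. In the diazo compound, C6 is doubly bonded to N4, which is joined to N7, with a formal positive charge on N4 and a formal negative charge on N7. The right-hand side of each reaction is one molecule with a ring of five atoms, three carbons and two nitrogens, running C6, N4, N7, C8, C3 and back to C6. Two bonds are new on this side: C6-C3 and N7-C8. C6-N4 drops to a single bond, C3-C8, triple on the left, is drawn double on the right, and the formal charges on N4 and N7 are gone. One group separates the methylsulfonyl member from the ethyl member, and it stands on C6, an atom whose bonds change. On the left-hand side of each reaction this group is attached to the diazo carbon. On the right-hand side it is attached to the same atom, now the ring carbon between N4 and C3. The methylsulfonyl member has a sulfur atom bonded directly to C6, and the ethyl member has a methylene carbon in that place.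

Two reaction energies within 1.0 kcal/mol of each other are too close to call; otherwise the more negative one is named as the lower; structures are not part of the comparison: reactants and products are those of B3LYP-D3(BJ)/def2-SVP, and so are the harmonic frequencies; a reaction energy is, for both members, the difference between the separate, relaxed molecules of the two sides, left-hand side subtracted from right-hand side; the reaction energies compared come from the single level B3LYP-D3(BJ)/def2-SVP, for the gas phase; zero-point correction means adding, for each molecule, the energy that its harmonic vibrations keep at absolute zero.

The reaction energies in electronic energy are -54.5 kcal/mol (the methylsulfonyl member) and -51.5 kcal/mol (the ethyl member), so that the methylsulfonyl member lies 3.0 kcal/mol lower.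

Taken in the zero-point-corrected energy, the reaction energy is -50.7 kcal/mol in the methylsulfonyl member's case and -47.3 kcal/mol in the ethyl member's; the two differ by 3.4 kcal/mol, with the methylsulfonyl member the lower.

On paper, the ethyl member's reaction forwards and the methylsulfonyl member's backwards add up to an exchange, whose energy is the ethyl member's reaction energy less the methylsulfonyl member's.

The step from electronic energy to the zero-point-corrected energy changes the reaction energy of the methylsulfonyl member by +3.8 kcal/mol and that of the ethyl member by +4.2 kcal/mol; with its sign, the difference is +3.0 kcal/mol before and +3.4 kcal/mol after the change, 0.4 kcal/mol apart.

From 491 reactions of this class 566 pairs were formed and counted: a reaction energy shifts by 4.8 kcal/mol in the median, a difference by 0.2 kcal/mol (sizes only); eight in ten differences change by 0.5 kcal/mol at most; of 448 pairs with a lower member in electronic energy, that member is still the lower in the zero-point-corrected energy in 440, the other one in none, and the call is too close in 8; this pair is one of the pairs counted for the class.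

In the case of one more pair from this class, the difference in the zero-point-corrected energy can be put equal to the one in electronic energy, a rule that is off by 0.5 kcal/mol or less eight times out of ten; the ranking is kept in 440 of 448 ranked pairs; one reaction energy alone shifts by 4.8 kcal/mol in the median, at least double the 0.2 kcal/mol of a difference; the accuracy of the harmonic treatment is not what these counts test.

Carried over unchanged, this pair's difference would be off by 0.4 kcal/mol, within the 0.5 kcal/mol allowed; the ranking is the same both times: the methylsulfonyl member lies lower in electronic energy and in the zero-point-corrected energy.

How often such an estimate holds was counted on some computed cases of the class; for further cases it may hold less often.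

With the geometries unchanged, a better level, ωB97M-V/def2-TZVP, gives electronic reaction energies of -50.5 kcal/mol for the methylsulfonyl member and -52.7 kcal/mol for the ethyl member. By those values the ethyl member has the lower reaction energy, the reverse of the order found above. With zero-point energy, by the same corrections as above, they become -46.7 kcal/mol for the methylsulfonyl member and -48.5 kcal/mol for the ethyl member, so there the ethyl member has the lower reaction energy, the reverse of the order found above.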